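`O=C(C(F)(F)F)[C@H:6]1[CH:5]=[CH:7][CH2:1]1>>O=C(C(F)(F)F)/[CH:6]=[CH:5]/[CH:7]=[CH2:1]`

`Fc1c(F)c(F)c([C@@H:6]2[CH:5]=[CH:7][CH2:1]2)c(F)c1F>>Fc1c(F)c(F)c(/[CH:6]=[CH:5]/[CH:7]=[CH2:1])c(F)c1F`

Read from left to right, both reactions drawn here are of one class: each is an electrocyclic ring opening of a cyclobutene.

Between the two structures one thing changes: the group on C6. In the trifluoroacetyl member that group is a ketone carbonyl, its carbon bonded to C6 and to a trifluoromethyl group. In the pentafluorophenyl member it is a benzene ring bearing five fluorine atoms and bonded to C6 through its remaining ring carbon. The rest of each reactant is the same cyclobutene, a four-membered ring of C6, C5, C7 and C1. C5 and C7 share the double bond of the ring, C1 is a methylene carbon, and C6 carries one hydrogen beside the varied group and is a stereocentre. In both reactions C6-C1 breaks. C6-C5 rises to a double bond, C7-C1 rises to a double bond, and C5-C7 drops to a single bond. The varied group thus stands directly on an atom that loses a bond, C6 being one end of the bond that breaks. Each product is an open chain of four carbons in the order C6, C5, C7, C1, a conjugated diene with a terminal methylene at C1 and the varied group at C6, and the C6-C5 double bond is drawn trans. The trifluoroacetyl member gives a dienyl ketone, and the pentafluorophenyl member gives an aryl-substituted butadiene.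

The numbers compared are electronic energies in the gas phase; for either member a barrier is the height above the reactant at its lowest located minimum; one set of geometries, from B3LYP-D3(BJ)/def2-SVP, serves both levels; a gap is called only where it is larger than 1.0 kcal/mol.

At B3LYP/def2-SVP one finds a barrier of 30.1 kcal/mol for the trifluoroacetyl member and of 28.1 kcal/mol for the pentafluorophenyl member; the pentafluorophenyl member's is the lower by 2.0 kcal/mol.

At B3LYP-D3(BJ)/def2-SVP the barrier is 30.2 kcal/mol for the trifluoroacetyl member and 28.2 kcal/mol for the pentafluorophenyl member; between the two lies a gap of 2.0 kcal/mol, the pentafluorophenyl member being the lower.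

Between B3LYP/def2-SVP and B3LYP-D3(BJ)/def2-SVP the two barriers move by +0.1 kcal/mol (the trifluoroacetyl member) and +0.1 kcal/mol (the pentafluorophenyl member); the gap, the pentafluorophenyl member's barrier less the trifluoroacetyl member's, stays at -2.0 kcal/mol: no move, to the tenth.

For the 177 pairs counted in this class, which 120 reactions make up, the sizes of the moves have these medians: 0.7 kcal/mol for a barrier, 0.1 kcal/mol for a gap; for eight of ten gaps the move is 0.8 kcal/mol or less; of the 113 pairs whose gap is called at B3LYP/def2-SVP, the order is kept at B3LYP-D3(BJ)/def2-SVP by 107, turned round by none and too close to call for 6; this pair is one of those counted.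

If a further pair of this class is in question, the gap at B3LYP/def2-SVP carries over to B3LYP-D3(BJ)/def2-SVP as it is, within 0.8 kcal/mol in eight cases of ten; against a gap's 0.1 kcal/mol, a barrier's own median move is 0.7 kcal/mol: twice as much or more; these numbers leave aside how near either level comes to the truth.

The gap of this pair moves by 0.0 kcal/mol, which lies within the 0.8 kcal/mol of eight in ten; the order of the two holds, with the pentafluorophenyl member the lower at B3LYP/def2-SVP as at B3LYP-D3(BJ)/def2-SVP.

How often such an estimate holds was counted on some computed cases of the class; for further cases it may hold less often.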